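`N[c:5]1o[cH:2][c:9](N)[c:7]1O`

Which bonds have to be made and broken between C5, C2, C7 and C9 in `N[c:5]1o[cH:2][c:9](N)[c:7]1O>>N[C:5]12O[CH:2]1[C:9](N)=[C:7]2O`, and how far is the barrier of this step corrected? This step is classed by the bonds that change in it: a carbon-carbon bond forms, an aromatic carbon-carbon bond becomes a double bond, two aromatic carbon-carbon bonds become single bonds and two aromatic carbon-oxygen bonds become single bonds; the other members are steps that start from one molecule, taken from a public data set and computed anew, that share this pattern. The class takes in which changing bonds share an atom and leaves out all else in a structure; in size the members go up to 10 non-hydrogen atoms.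

C5-C2 is the bond that has to be made: it forms between the two carbons that flank the ring oxygen. C5-C7 drops to a single bond, C9-C2 drops to a single bond, and C7-C9 rises to a double bond. No bond breaks as drawn. The reactant is a furan, a five-membered aromatic ring with one oxygen. Going round from that oxygen, the ring carbons run C5, C7, C9, C2. C5 carries an amino group, C7 a hydroxy group, C9 a second amino group and C2 a hydrogen. The product is a fused bicyclic molecule in which the new bond is shared by two rings: a three-membered ring of C5, C2 and the oxygen, and a four-membered ring of C5, C2, C9 and C7. C5 now bears four single bonds, to nitrogen, oxygen, C2 and C7; C2 bears four as well, to oxygen, C5, C9 and hydrogen. C7 and C9 are the two alkene carbons, with the hydroxy group on C7 and the amino group on C9.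

One level throughout, B3LYP-D3(BJ)/def2-SVP, gas phase, geometries and harmonic frequencies included; in this class one molecule passes through the saddle point; each barrier is taken from the minimum at the reactant end of the path. No vibration is ever at rest; what all of them keep at absolute zero is the zero-point energy, and its change enters the barrier. The electronic barrier of this step, 75.6 kcal/mol, becomes 73.4 kcal/mol with zero-point energy: the correction amounts to -2.2 kcal/mol. 57 of this class's steps give a median correction of -2.8 kcal/mol; their middle four fifths span -3.2 kcal/mol to -2.1 kcal/mol; the step told here lies inside that range. On a further step of the class take 2.8 kcal/mol off the electronic barrier and keep a margin of 0.7 kcal/mol: that held in at least four of five counted steps. Applied here the rule yields 72.8 kcal/mol, the calculation 73.4 kcal/mol; that leaves 0.6 kcal/mol, which is inside the margin.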